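In `O=C[C:4]([CH:3]=[CH2:7])=[CH2:9].c1coc(C[CH:5]=[O:6])c1>>O=C[C:4]1=[CH:3][CH2:7][O:6][C@H:5](Cc2ccco2)[CH2:9]1`, a formyl group sits on C4, the inner carbon of the unit C7, C3, C4, C9, whose ends C7 and C9 are methylene carbons. In the second molecule, C5 carries the carbonyl oxygen O6 and a methylene group that joins it to a furan ring. As drawn, from left to right, this step is a hetero-Diels-Alder reaction of a diene with a heterodienophile. C9-C5 and C7-O6 form; C4-C3 rises to a double bond, while C9-C4, C3-C7 and C5-O6 each drop to a single bond. The ring of the product has six atoms and keeps the formyl group on C4. The transition state on this path is exo, with a ring of six reacting atoms.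

From the structures one would expect a poor electronic match. The forecaster reasoned that the formyl group on C4 withdrew electron density from the diene. It reasoned that the carbonyl partner was electron-poor with a strong pi bond, and that neither side had a donor to narrow the frontier-orbital gap. The forecaster judged the substituent on C5 a spectator. The barrier was expected to lie well above that of an activated pair of partners. As for the reaction energy, the forecaster reasoned that one carbon-carbon pi bond and one carbonyl pi bond were exchanged for two sigma bonds. It thought the strong carbonyl pi bond would reduce the gain. The forecaster assumed that the conjugation of C3 and C4 with the formyl group would survive in the product. The net change should be clearly downhill.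

The setting, unless another is named: electronic energy, ωB97M-V/def2-TZVP//B3LYP-D3(BJ)/def2-SVP, the gas phase, with a barrier measured from the separated molecules. The calculation gives a barrier of 23.5 kcal/mol above the separated molecules, in electronic energy at ωB97M-V/def2-TZVP//B3LYP-D3(BJ)/def2-SVP in the gas phase. On the height of the climb, the blind forecast of 31.0 kcal/mol for the barrier in electronic energy above the separated molecules at ωB97M-V/def2-TZVP//B3LYP-D3(BJ)/def2-SVP in the gas phase proved 7.5 kcal/mol too high.

Read across other levels of theory, one set of structures, the saddle point and the minima on both sides as optimised at B3LYP-D3(BJ)/def2-SVP, gives a barrier in electronic energy above the separated molecules in the gas phase of 17.7 kcal/mol at B3LYP-D3(BJ)/def2-SVP, 25.6 kcal/mol at B3LYP/6-31G(d), 20.2 kcal/mol at M06-2X/6-31G(d), 21.4 kcal/mol at ωB97X-D/def2-SVP and 23.5 kcal/mol at ωB97M-V/def2-TZVP. Set against the level of the geometries, in electronic energy in the gas phase, the change from B3LYP-D3(BJ)/def2-SVP to B3LYP/6-31G(d)//B3LYP-D3(BJ)/def2-SVP raises the barrier, counted from the separated molecules, by 7.9 kcal/mol. In a second comparison, in electronic energy in the gas phase, the change from B3LYP-D3(BJ)/def2-SVP to M06-2X/6-31G(d)//B3LYP-D3(BJ)/def2-SVP raises the barrier, counted from the separated molecules, by 2.5 kcal/mol. In a third, in electronic energy in the gas phase, the change from B3LYP-D3(BJ)/def2-SVP to ωB97X-D/def2-SVP//B3LYP-D3(BJ)/def2-SVP raises the barrier, counted from the separated molecules, by 3.7 kcal/mol.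

The path shows a reaction energy of -27.3 kcal/mol between the minima at the two ends of the path, in electronic energy at ωB97M-V/def2-TZVP//B3LYP-D3(BJ)/def2-SVP in the gas phase. The same path has a reaction energy of -24.7 kcal/mol between the minima at the two ends of the path, in electronic energy at B3LYP-D3(BJ)/def2-SVP in the gas phase. The two sides show a reaction energy of -33.7 kcal/mol between the separate, relaxed molecules of the two sides, in electronic energy at ωB97M-V/def2-TZVP//B3LYP-D3(BJ)/def2-SVP in the gas phase. The blind forecast of -19.0 kcal/mol for the reaction energy in electronic energy between the separate, relaxed molecules of the two sides at ωB97M-V/def2-TZVP//B3LYP-D3(BJ)/def2-SVP in the gas phase proved 14.7 kcal/mol too high.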